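Student: What happens when this open chain closes up into a ring?

Tutor: Begin with the drawing: `CO[C:6](=[CH2:9])[N-:4][N+:1]#[C:3]c1ccccc1F>>CO[C:6]1=[N:4][N:1]=[C:3](c2ccccc2F)[CH2:9]1`. At one end of the chain, C3 carries a fluorophenyl group and is triply bonded to N1, which bears a formal positive charge. At the other end, C9 is a methylene end, doubly bonded to C6, and C6 carries the methoxy group. N4, with its formal negative charge, links C6 to N1. As drawn, from left to right, this step is a 1,5-electrocyclisation of an N-vinyl nitrile imine.

The product has a five-membered ring. C3-C9 is the one bond that forms, and no bond breaks as drawn. N4-C6 rises to a double bond and C6-C9 drops to a single bond, while C3-N1 goes from triple as drawn to double. So there are questions to ask. How close are C3 and C9 at the transition state? How far has each bond come by then? Do the two ends of the new bond change their charges on the way?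

At the transition state the calculation has a C3-C9 distance of 2.49 Å at the transition state, and the product end has a C3-C9 distance of 1.51 Å at the product end of the path. The transition state is early. The path has a single stage. By bond order is meant the Wiberg bond order in the IAO basis, by charge the IAO charge, at B3LYP-D3(BJ)/def2-SVP. The new bond shows C3-C9 with a bond order of 0.29 at the transition state, and C3-C9 has made 24% of its change in bond order. Along the chain, the optimised structure has N4-C6 with a bond order of 1.24 and C6-C9 with a bond order of 1.49. The nitrogen end of the chain has N4-N1 with a bond order of 1.36 and C3-N1 with a bond order of 1.99.

For the charges, the chain starts out with C9 with a charge of -0.44 e at the reactant end of the path and C3 with a charge of 0.06 e. The saddle point then has C9 with a charge of -0.42 e at the transition state and C3 with a charge of 0.04 e.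

Now, how high is the pass? The level is ωB97M-V/def2-TZVP//B3LYP-D3(BJ)/def2-SVP in the gas phase, the energies are given in electronic energy and a barrier is counted from the reactant at its lowest located minimum, unless something else is named. The calculation gives a barrier of 12.7 kcal/mol above the reactant at its lowest located minimum, in electronic energy at ωB97M-V/def2-TZVP//B3LYP-D3(BJ)/def2-SVP in the gas phase. Does a continuum of acetonitrile alter that? Going from the gas phase to the SMD (solvation model based on density) continuum model of acetonitrile at B3LYP-D3(BJ)/def2-SVP, in electronic energy, moves the barrier, counted from the reactant at its lowest located minimum, by 0.2 kcal/mol: the two values count as about the same. And where does the step end? It ends with a reaction energy of -56.8 kcal/mol between the reactant and the product, each at its lowest located minimum, in electronic energy at ωB97M-V/def2-TZVP//B3LYP-D3(BJ)/def2-SVP in the gas phase.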